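You start with the drawing, and with the groups that sit on its reacting atoms: `CO[C:4]([O:6][CH2:3][C:1](C1CCCC1)=[CH2:9])=[S:7]>>CO[C:4](=[O:6])[S:7][CH2:9][C:1](C1CCCC1)=[CH2:3]`. The step drawn here, read from left to right, is a [3,3] rearrangement of an O-allylic thiono compound to the S-allylic thiolo compound, drawn as one step.

What is the left-hand molecule? Its centre is C4, which carries a methoxy group, a double bond to the sulfur S7 and a single bond to the oxygen O6. The methylene carbon C3 joins O6 to C1, and C1 bears a cyclopentyl group and a double bond to the terminal methylene carbon C9.

And the right-hand molecule? It is an isomer with sulfur as the link: C4 has the methoxy group, a carbonyl oxygen O6 and a single bond to S7, and S7 is attached to the methylene carbon C9. C9 is joined to C1, and C1 has the cyclopentyl group and a terminal methylene carbon, C3, on a double bond.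

Which bonds are new, and which are gone? S7-C9 forms and O6-C3 breaks. Inside the thiocarbonyl unit, C4-O6 rises to a double bond and S7-C4 drops to a single bond. Along the chain, C3-C1 rises to a double bond and C1-C9 drops to a single bond.

One set of geometries, optimised at B3LYP-D3(BJ)/def2-SVP, serves both levels; a reaction energy is the difference between the reactant and the product, each at its lowest located minimum; all energies are electronic energies in the gas phase. This step's reaction energy reads -14.1 kcal/mol at B3LYP-D3(BJ)/def2-SVP and -16.6 kcal/mol at B3LYP-D3(BJ)/def2-TZVP; the shift is -2.5 kcal/mol. Within the class, over 367 counted steps, the median shift is -2.3 kcal/mol, with eight of ten between -2.7 kcal/mol and -1.8 kcal/mol; among those counted, this step lies inside that span. For a further step of this class, the reaction energy at B3LYP-D3(BJ)/def2-TZVP is estimated as the one at B3LYP-D3(BJ)/def2-SVP less 2.3 kcal/mol, allowing 0.5 kcal/mol, that span's farthest reach from its median; that margin is on the change of level alone. For this step the rule yields -14.1 kcal/mol less 2.3 kcal/mol, that is -16.4 kcal/mol; the calculation at B3LYP-D3(BJ)/def2-TZVP has -16.6 kcal/mol, 0.2 kcal/mol away, inside the margin; the rule aside, 2.5 kcal/mol separates the value at B3LYP-D3(BJ)/def2-SVP from the value at B3LYP-D3(BJ)/def2-TZVP.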